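The forecaster could see the drawing of the step, the bonds that change, the level and the medium, and it could see no number from the calculation. The drawing is `C[Si:2](C)(C)[N:3](c1ccccc1)[CH:7]=[O:1]>>C[Si:2](C)(C)[O:1]/[CH:7]=[N:3]/c1ccccc1`. On the left, the trimethylsilyl group is bonded to N3, and N3 also carries the phenyl ring and the formyl carbon C7, which is double-bonded to O1. On the right, silicon is bonded to O1, and C7 is double-bonded to N3. Both sides hold the same atoms, so this is a rearrangement of one molecule. The phenyl ring and the three methyl groups on silicon are the same on both sides, and C7 keeps its hydrogen. Si2-O1 forms and Si2-N3 breaks. N3-C7 rises to a double bond, and C7-O1 drops to a single bond.

As drawn, from left to right, this step is a 1,3-shift of a silyl group from nitrogen to oxygen.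

The forecaster pictured one smooth move of the silyl group across from N3 to O1. At the top of the climb, silicon should be bound to N3 and O1 at once, in a small ring with C7. The forecaster reasoned that silicon would bear the extra bond well. It argued that the cost would come mainly from the tight ring and from the weakened link between the nitrogen lone pair and the formyl group. It thought that the phenyl ring on N3 would help by drawing on that lone pair and loosening Si2-N3. It expected O1 to bind silicon strongly once the ring closed. The forecaster reasoned that the small ring would still force poor orbital overlap, and it concluded with a single figure for the free-energy barrier. The forecaster expected both bonds on silicon to be stretched beyond their normal lengths by a similar measure, and it guessed a length for each. It judged the two partial bonds to be comparably developed, and it concluded that the transition state would be central.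

Now the calculation. The path has a single stage, and the saddle point between the two ends carries a single imaginary frequency of 196i cm-1. Si2-O1 makes up 67% of the stretching of the two forming and breaking bonds in the imaginary mode, and Si2-N3 makes up 33% of the stretching of the two forming and breaking bonds in the imaginary mode.

How far do the two bonds on silicon stretch at the top of the climb? On the nitrogen side, the path starts from an Si2-N3 distance of 1.82 Å at the reactant end of the path and passes through an Si2-N3 distance of 2.09 Å at the transition state. The forecast of 2.05 Å for Si2-N3 is 0.04 Å shorter than the calculated value and counts as a hit. On the oxygen side, the path arrives at an Si2-O1 distance of 1.73 Å at the product end of the path, coming through an Si2-O1 distance of 2.04 Å at the transition state. The forecast of 1.95 Å for Si2-O1 is 0.09 Å shorter than the calculated value and counts as a hit.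

How high is the climb? A convention comes in here: barriers are counted from the reactant at its lowest located minimum; unless something else is named they are given in free energy (low modes after Grimme, 1 M), in the gas phase, at ωB97X-D/def2-SVP//B3LYP-D3(BJ)/def2-SVP. The surrounding medium can be tested straight away: going from the gas phase to the SMD (solvation model based on density) continuum model of acetonitrile at B3LYP-D3(BJ)/def2-SVP, in electronic energy, moves the barrier, counted from the reactant at its lowest located minimum, by 0.2 kcal/mol, which counts as about the same. For the other solvent, going from the gas phase to the SMD (solvation model based on density) continuum model of toluene at B3LYP-D3(BJ)/def2-SVP, in electronic energy, moves the barrier, counted from the reactant at its lowest located minimum, by 0.1 kcal/mol, which counts as about the same. Now the height itself: on the geometries optimised at B3LYP-D3(BJ)/def2-SVP, the saddle point's and those of the minima on both sides, the barrier in free energy (low modes after Grimme, 1 M) above the reactant at its lowest located minimum in the gas phase comes to 20.3 kcal/mol at B3LYP-D3(BJ)/def2-SVP, 18.1 kcal/mol at B3LYP/6-31G(d), 21.6 kcal/mol at M06-2X/6-311+G(d,p), 19.8 kcal/mol at M06-2X/def2-TZVP and 20.9 kcal/mol at ωB97X-D/def2-SVP. The blind forecast of 26.0 kcal/mol for the barrier in free energy (low modes after Grimme, 1 M) above the reactant at its lowest located minimum at ωB97X-D/def2-SVP//B3LYP-D3(BJ)/def2-SVP in the gas phase lies 5.1 kcal/mol over the calculated value. The step as a whole comes with a 3.3 kcal/mol reaction energy in free energy (low modes after Grimme, 1 M) between the separate, relaxed molecules of the two sides at ωB97X-D/def2-SVP//B3LYP-D3(BJ)/def2-SVP in the gas phase.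

The bonds themselves are next, and by bond order is meant the Wiberg bond order in the IAO basis, by charge the IAO charge, at B3LYP-D3(BJ)/def2-SVP. The saddle point shows an Si2-O1 bond order of 0.37 at the transition state and an Si2-N3 bond order of 0.43. Around C7, the same structure has an N3-C7 bond order of 1.50 and a C7-O1 bond order of 1.39. The charges come in pairs along the path, and nitrogen runs from a charge of -0.43 e on N3 at the reactant end of the path to a charge of -0.35 e on N3 at the transition state. Oxygen goes with a charge of -0.47 e on O1 at the reactant end of the path and a charge of -0.50 e on O1 at the transition state. Silicon goes with a charge of 1.19 e on Si2 at the reactant end of the path and a charge of 1.20 e on Si2 at the transition state.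

Where does the top of the climb stand between the two ends? Si2-O1 has made 53% of its change in bond order, and Si2-N3 has made 43% of its change in bond order. On average the two forming and breaking bonds stand at 48% of their change in bond order, and the calculation adds a synchronicity of 0.89 at the transition state. The blind forecast that the transition state would be central holds: the transition state is central.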